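`C[c:4]1[cH:7][cH:3]c(=O)o[cH:1]1.c1coc([C:9]#[CH:5])c1>>C[C:4]1=[CH:7][C@H:3]2C(=O)O[C@@H:1]1[CH:5]=[C:9]2c1ccco1`

`C[c:4]1[cH:7][cH:3]c(=O)o[cH:1]1.FC(F)(F)[C:9]#[CH:5]>>C[C:4]1=[CH:7][C@@H:3]2C(=O)O[C@H:1]1[CH:5]=[C:9]2C(F)(F)F`

As drawn, from left to right, either reaction is a Diels-Alder reaction of a 2-pyrone with an alkyne.

What stays the same in the 2-furyl member and the trifluoromethyl member is the pyrone. It is a six-membered ring of five carbons and one oxygen, with a carbonyl group on a carbon next to the ring oxygen. The methyl group sits on C4. C3 lies beside the carbonyl carbon, and C1 is bonded to the ring oxygen. The diene runs C3, C7, C4, C1, and its two ends are where the alkyne attaches. In each member the alkyne has hydrogen on C5 and the changed group on C9.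

Two bonds form, C3-C9 and C1-C5, and no bond breaks in the drawing. C3-C7 drops to a single bond, C4-C1 drops to a single bond, C7-C4 rises to a double bond, and C9-C5 goes from triple to double.

The one group that is changed sits directly on C9, an atom that takes on a new bond. In the 2-furyl member it is a furan ring, joined through the carbon beside its oxygen. In the trifluoromethyl member it is a carbon bearing three fluorines.

Each product is a bridged cyclic ester. C3 and C1 are its bridgeheads, joined by three bridges of two atoms each: C7-C4, C9-C5 and the ester link. The methyl group stays on C4, and each member's own group stays on C9.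

Every barrier below is an electronic energy in the gas phase; both members' barriers are counted from the separated molecules; the energies at both levels rest on the geometries optimised at B3LYP-D3(BJ)/def2-SVP; which barrier is the lower is said only for gaps over 1.0 kcal/mol.

At M06-2X/def2-TZVP the barrier is 24.4 kcal/mol for the 2-furyl member and 20.1 kcal/mol for the trifluoromethyl member; the gap is 4.3 kcal/mol, and the lower barrier is the trifluoromethyl member's.

The barriers at ωB97M-V/def2-TZVP are 25.5 kcal/mol for the 2-furyl member and 19.7 kcal/mol for the trifluoromethyl member; between the two lies a gap of 5.8 kcal/mol, the trifluoromethyl member being the lower.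

Between M06-2X/def2-TZVP and ωB97M-V/def2-TZVP the two barriers move by +1.1 kcal/mol (the 2-furyl member) and -0.4 kcal/mol (the trifluoromethyl member); the trifluoromethyl member's barrier less the 2-furyl member's makes a gap of -4.3 kcal/mol before the change and of -5.8 kcal/mol after, a move of 1.5 kcal/mol.

Among 533 counted pairs that 315 reactions of the class form, a gap moves by 0.3 kcal/mol in the median where a barrier moves by 0.5 kcal/mol (sizes alone), and by 0.6 kcal/mol or less in eight pairs of ten; among the 319 pairs with a called gap at M06-2X/def2-TZVP the order is the same at ωB97M-V/def2-TZVP for 273, the other way round for none and too close to call for 46; this pair is one of those counted.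

For a further pair of this class, carry the gap over from M06-2X/def2-TZVP to ωB97M-V/def2-TZVP unchanged and allow 0.6 kcal/mol, which covers eight cases of ten; a barrier by itself moves by 0.5 kcal/mol in the median, more than a gap (0.3 kcal/mol) but less than twice as far; these numbers leave aside how near either level comes to the truth.

The gap of this pair moves by 1.5 kcal/mol, which lies beyond the 0.6 kcal/mol of eight in ten; the pair's order holds: the trifluoromethyl member has the lower barrier at M06-2X/def2-TZVP and at ωB97M-V/def2-TZVP.

How often such an estimate holds was counted on some computed cases of the class; for further cases it may hold less often.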